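What the forecaster could see was the drawing, the list of bonds that change, the level, the medium and the question asked; it could see no energy, no distance and no bond order from the calculation. The case is one step, drawn as `COC(OC)[C@H]1C[C@@H:6]2[C:8](=O)[O:1][C@H:5]1[CH:2]=[CH:9]2>>O=[C:8]=[O:1].COC(OC)[C@H]1C[CH:6]=[CH:9][CH:2]=[CH:5]1`. As drawn, from left to right, this step is a retro-Diels-Alder loss of carbon dioxide from the bicyclic adduct of a 2-pyrone and an alkene.

The drawing can be read forward. The reactant holds a six-membered carbocycle, bridged by a lactone. C8 is the carbonyl carbon of that bridge, bonded to C6 on one side and to the ring oxygen O1 on the other, and O1 is bonded to C5. C6 is bonded to C9 and C5 to C2, and C9 and C2 share the one carbon-carbon double bond of the reactant. A dimethoxymethyl group stands on the ring carbon next to C5, and a methylene group stands next to C6; neither of these carbons is touched in the drawn change. Two bonds break, C6-C8 and C5-O1. C6-C9 and C2-C5 each rise to a double bond, C9-C2 drops to a single bond, and O1-C8 gains double-bond character as carbon dioxide leaves. The six-membered ring stays behind as a ring with two double bonds. The drawing fixes which bonds change; it gives no height for the barrier and no distance at the saddle point.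

The forecaster began from the driving force. The forecaster reasoned that release of a small, very stable molecule would make the step strongly exothermic, and it concluded that the transition state should be early. The forecaster then asked which bond would give way further. The forecaster reasoned, mistakenly, that stretching C6-C8 would place partial negative charge on a carboxylate-like fragment and allyl-stabilized positive charge on C6; a carboxylate and an allyl cation come instead from breaking C5-O1. The forecaster also supposed, wrongly, that stretching C5-O1 would push charge onto an acylium-like carbon, which it thought worse; that cleavage puts the positive charge on the allylic C5. It expected C6-C8 to be stretched further at the saddle than C5-O1, and it guessed a length for each. The forecaster judged the reactant an unactivated bridged lactone with allylic assistance on both breaking bonds, and from that it guessed a value for the barrier.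

Unless something else is named, an energy here is an electronic energy at ωB97M-V/def2-TZVP on geometries from B3LYP-D3(BJ)/def2-SVP in the gas phase, and a barrier is counted from the minimum at the reactant end of the path. How high does this saddle lie? The climb from the bicyclic reactant comes out as a barrier of 38.6 kcal/mol in electronic energy above the minimum at the reactant end of the path at ωB97M-V/def2-TZVP//B3LYP-D3(BJ)/def2-SVP in the gas phase. The blind forecast of 31.0 kcal/mol for the barrier in electronic energy above the minimum at the reactant end of the path at ωB97M-V/def2-TZVP//B3LYP-D3(BJ)/def2-SVP in the gas phase was 7.6 kcal/mol too low. Beside this barrier the calculation places a reaction energy of -4.4 kcal/mol in electronic energy between the minima at the two ends of the path at ωB97M-V/def2-TZVP//B3LYP-D3(BJ)/def2-SVP in the gas phase.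

The geometry comes next, one breaking bond at a time. For the carbon-carbon bond, the optimised structures have C6-C8 at 1.53 Å at the reactant end of the path and C6-C8 at 1.78 Å at the transition state. The forecast of 2.35 Å for C6-C8 was 0.57 Å too long. For the carbon-oxygen bond, the same two points on the path have C5-O1 at 1.45 Å at the reactant end of the path and C5-O1 at 2.20 Å at the transition state. The forecast of 2.05 Å for C5-O1 was 0.15 Å too short, which counts as a hit. The guess that C6-C8 would be stretched further than C5-O1 does not hold.

What do the bonds look like at the saddle in electronic terms? By bond order is meant the Wiberg bond order in the IAO basis, by charge the IAO charge, at B3LYP-D3(BJ)/def2-SVP. The two breaking bonds stand at a C6-C8 bond order of 0.59 at the transition state and a C5-O1 bond order of 0.26. Around the ring, the computed structure has a C6-C9 bond order of 1.27, a C2-C5 bond order of 1.44 and a C9-C2 bond order of 1.44. In the departing fragment there is an O1-C8 bond order of 1.51. Counted as progress along the path, C6-C8 has made 37% of its change in bond order, while C5-O1 has made 71% of its change in bond order. Along the path the bonds change in one stage, and along the path C6-C8 lags behind C5-O1. The two breaking bonds have made 54% of their change in bond order on average at the transition state, with a synchronicity of 0.68 at the transition state. The blind forecast that the transition state would be early does not hold: this is a central transition state.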